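Put yourself in the seat of somebody who sees only the two drawn molecules. The forecaster thought at once of a bond from a saturated methyl carbon to hydrogen being added across a triple bond. The forecaster reasoned that this donor bond has no activation from a neighbouring double bond. It reasoned that the alcohol carbon next door would give the methyl carbon scant support. The reacting atoms would then have to meet in a tight four-centre arrangement, and the forecaster expected no cyclic delocalisation of six electrons to ease the cost. The hydroxyl group on the alkyne should polarise the triple bond, but the forecaster judged that a methyl carbon would make a poor carbanion. From that the forecaster expected a barrier beyond practical use. What about the geometry? The forecaster pictured the new carbon-carbon bond as still long, while the breaking bond to hydrogen should be clearly stretched. The forecaster concluded that breaking and forming would both have gone some distance, so it guessed a transition state that would be central between the two ends.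

Now let us name things properly before we go on: partner A is `CC([CH3:3])O`, which bears C3 and H3, and partner B is `[CH:8]#[C:6]O`, which bears C6 and C8. Read the drawn reaction with me, `CC(O)[CH3:3].O[C:6]#[CH:8]>>CC(O)[CH2:3][C:6](O)=[CH2:8]`. C3-H3 breaks. C3-C6 forms, H3-C8 forms, and the product is `[CH2:8]=[C:6](O)[CH2:3]C(C)O`. The reacting atoms C3, H3, C8 and C6 close a ring of four atoms at the transition state.

Where do you look once the saddle point is located? At the vibration that carries the system over it. The optimised structure has a single imaginary frequency of 1020i cm-1, and of the stretching of the three forming and breaking bonds in the imaginary mode, C3-H3 makes up 89%.

How long is the new carbon-carbon contact? The saddle point shows C3-C6 at 1.99 Å at the transition state, on its way to C3-C6 at 1.51 Å at the product end of the path. On that length, the blind forecast of 2.15 Å for C3-C6 at the transition state came out 0.16 Å too long.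

Turn to the bond that has to go. It starts as C3-H3 at 1.10 Å at the reactant end of the path, and the calculation finds C3-H3 at 1.46 Å at the transition state. The forecast of 1.45 Å for C3-H3 came out 0.01 Å too short, which counts as a hit.

And the hydrogen's destination? You find H3-C8 at 2.05 Å.

Lengths tell you where the atoms are; how far has the bonding itself changed? A word on conventions is due here: charges are IAO charges and bond orders are Wiberg bond orders in the IAO basis, at B3LYP-D3(BJ)/def2-SVP. C3-H3 has covered 72% of the way to its product bond order at the transition state. For the carbon-carbon bond, C3-C6 has covered 40% of the way to its product bond order. For the hydrogen's new bond, H3-C8 has covered 4% of the way to its product bond order. As an overall measure, the three forming and breaking bonds have made 39% of their change in bond order on average. Concerning the place of the saddle point on the path, the blind forecast that the transition state would be central does not hold: the transition state is early.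

Does charge move between the two molecules? It does: partner A has given up 0.41 e of charge at the transition state, and partner B has taken up 0.41 e of charge at the transition state.

That leaves the height of the climb. Keep the convention in mind: energies are given in electronic energy at ωB97M-V/def2-TZVP//B3LYP-D3(BJ)/def2-SVP in the gas phase, unless something else is named, and a barrier is counted from the separated molecules. What does it cost to bend each molecule into the shape it has at the saddle point? In the computed decomposition, the 36.4 kcal/mol of electronic energy to distort partner A, the 53.8 kcal/mol of electronic energy to distort partner B and the electronic interaction energy of -24.1 kcal/mol between them add up to the barrier of 66.1 kcal/mol in electronic energy above the separated molecules at B3LYP-D3(BJ)/def2-SVP in the gas phase. A second functional on the same geometries yields a barrier of 71.9 kcal/mol in electronic energy above the separated molecules at M06-2X/def2-TZVP//B3LYP-D3(BJ)/def2-SVP in the gas phase. The reference value of this discussion is a barrier of 68.9 kcal/mol in electronic energy above the separated molecules at ωB97M-V/def2-TZVP//B3LYP-D3(BJ)/def2-SVP in the gas phase. Set against that number, the blind forecast of 68.0 kcal/mol for the barrier in electronic energy above the separated molecules at ωB97M-V/def2-TZVP//B3LYP-D3(BJ)/def2-SVP in the gas phase came out 0.9 kcal/mol too low, which counts as a hit.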